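`[CH:6]#[N+:8][O-:2].COC(=O)[C:1]#[C:5]C(C)(C)C`

The bonds change within a ring of five atoms: C6, N8 and O2 from `[CH:6]#[N+:8][O-:2]`, and C1 and C5 from `COC(=O)[C:1]#[C:5]C(C)(C)C`. In the first molecule C6 carries one hydrogen and is drawn with a triple bond to N8, which bears a formal positive charge; O2, at the other end, bears the formal negative charge. In the second molecule C1 and C5 are the two carbons of the alkyne. C1 holds the methyl ester group and C5 holds the tert-butyl group.

The product is `COC(=O)[c:1]1[cH:6][n:8][o:2][c:5]1C(C)(C)C`, a five-membered heterocycle. Reading it against the starting structures shows what has to happen. C6-C1 forms, joining the carbon end of the three-atom partner to the alkyne carbon with the ester group. O2-C5 forms, joining the oxygen end to the alkyne carbon with the tert-butyl group. Two bonds form and none is broken outright; C6-N8, N8-O2 and C1-C5 all stay in the ring.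

Three questions are open. Where do the atoms stand, and what is the energy, at the reactant end of the stretch in which the bonds change? How high is the barrier? And do the two new bonds close as a pair, or one after the other?

Two conventions are needed to read what comes next. For the energies, unless something else is named, an energy here is an electronic energy at B3LYP-D3(BJ)/def2-SVP in the gas phase, and a barrier is counted from the complex of the two partners. For the bonds, by bond order is meant the Wiberg bond order in the IAO basis.

What does the reactant end look like? The things to watch are the two gaps that must close, one at the carbon end and one at the oxygen end of the three-atom partner. In the calculation, at 1% of the stretch of the path in which the bonds change the electronic energy at B3LYP-D3(BJ)/def2-SVP in the gas phase is 14.5 kcal/mol above the complex of the two partners, with C6-C1 at 2.52 Å (bond order 0.07), O2-C5 at 2.65 Å (0.06).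

How high is the top of the path? The climb comes out as a 17.8 kcal/mol barrier in electronic energy above the complex of the two partners at B3LYP-D3(BJ)/def2-SVP in the gas phase. A single-point energy on the same geometry yields a 19.2 kcal/mol barrier in electronic energy above the complex of the two partners at ωB97M-V/def2-TZVP//B3LYP-D3(BJ)/def2-SVP in the gas phase.

Where on the stretch does that top lie? By the computed path, the transition state comes at 19% of the stretch of the path in which the bonds change.

What does the ring look like on the product side of the top? The same two distances are the ones to read again, each with its bond order, and the energy now has to be read for its sign as well as its size. The computed path shows that at 76% of the stretch of the path in which the bonds change the electronic energy at B3LYP-D3(BJ)/def2-SVP in the gas phase is 31.3 kcal/mol below the complex of the two partners, with C6-C1 at 1.49 Å (bond order 1.08), O2-C5 at 1.83 Å (0.80).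

That leaves the question of sequence. Do the carbon-carbon bond and the carbon-oxygen bond close as a pair, or does one trail the other? As for the sequence, along the path O2-C5 lags behind C6-C1.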